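Student: In this step, which bonds change between which atoms, and how high is its barrier?

Tutor: Let us begin with the groups on and next to the reacting atoms, as drawn: `C[S@:2](=[O:6])[CH2:5][CH2:4]C1CC1>>C[S:2][OH:6].C1CC1[CH:4]=[CH2:5]`. The step drawn here, read from left to right, is a sulfoxide syn elimination.

Take the reactant from the sulfur outward. S2 carries a methyl group, the doubly bonded O6 and the methylene carbon C5, and it is drawn with a defined configuration. Next along the chain stands C4, a second methylene carbon. C4 holds H4, one further hydrogen and a cyclopropyl group. That group is a ring of three carbons, and none of its bonds is on the list of those that change. C5 has two hydrogens of its own, and neither of them is a labelled atom.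

Five named atoms carry the change. Read along the chain, they run H4, C4, C5, S2, O6. H4 and O6 stand at the two ends of that run, with no bond between them in the reactant. All the species are drawn without formal charges.

Now the bonds. The H4-C4 bond breaks and the H4-O6 bond forms. The C5-S2 bond breaks, C4-C5 rises to a double bond, and S2-O6 drops to a single bond. The right-hand side holds two molecules and no stereocentre. One is methanesulfenic acid, with S2 bearing its methyl group and O6 bearing the former H4. The other is vinylcyclopropane, with the cyclopropyl group on C4 and two hydrogens on C5.

On geometries from B3LYP-D3(BJ)/def2-SVP throughout: electronic energies in the gas phase, with barriers from the reactant at its lowest located minimum. From M06-2X/def2-TZVP to ωB97M-V/def2-TZVP this step's barrier goes from 36.5 kcal/mol to 37.9 kcal/mol: by +1.4 kcal/mol. That move has a median of +1.6 kcal/mol in its class (48 steps computed alike) and runs from +1.1 kcal/mol to +1.8 kcal/mol in eight of ten: this step lies inside that span. What to allow for on a next step of this class computed alike: 0.5 kcal/mol around the barrier at M06-2X/def2-TZVP with the class's median added, as in eight of ten or more of these steps. On this step itself 36.5 kcal/mol with the median added gives 38.1 kcal/mol, 0.2 kcal/mol from the 37.9 kcal/mol at ωB97M-V/def2-TZVP: within that allowance; without the median added the miss is 1.4 kcal/mol; this step is itself among the 48 steps counted.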